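Let us start with the bonds. In `C[CH:9](NCC(N)O)[OH:3]` the carbon C9 carries a methyl group, a nitrogen, the hydrogen H9 and the oxygen O3, and O3 in turn carries H3. The products are `C[C:9](=[O:3])NCC(N)O` and `[H][H]`. What has to happen to get there? C9-H9 breaks. O3-H3 breaks. H3-H9 forms, and that new bond is the whole of the second product. C9-O3, drawn single in the reactant, rises to a double bond in the amide. You can read all of this off the drawings, and you can read one thing further: C9, O3, H3 and H9 are linked one to the next, so the two hydrogens can only meet if the chain closes on itself. At the saddle point the reacting atoms form a ring of four atoms.

Now you want an energy for that saddle point, and here you must be careful about what was done. The saddle point and the minima on both sides of it were optimised at B3LYP-D3(BJ)/def2-SVP; each of the three other levels is a single point on those structures. One convention before any number: unless something else is named, an energy here is an electronic energy at B3LYP-D3(BJ)/def2-SVP in the gas phase, and a barrier is counted from the minimum at the reactant end of the path.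

What is open, then? How high is the barrier at the level of the geometries? And what does each of the other three levels do to it? You get the shifts before the barriers themselves.

Take away the dispersion term and keep the basis set: set against B3LYP-D3(BJ)/def2-SVP, B3LYP/def2-SVP//B3LYP-D3(BJ)/def2-SVP raises the barrier, counted from the minimum at the reactant end of the path, by 1.3 kcal/mol, both in electronic energy in the gas phase.

Next comes the first of the two levels with the triple-zeta basis set. What does it do here? Set against B3LYP-D3(BJ)/def2-SVP, M06-2X/def2-TZVP//B3LYP-D3(BJ)/def2-SVP raises the barrier, counted from the minimum at the reactant end of the path, by 7.9 kcal/mol, both in electronic energy in the gas phase.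

And the second of them? Set against B3LYP-D3(BJ)/def2-SVP, ωB97M-V/def2-TZVP//B3LYP-D3(BJ)/def2-SVP raises the barrier, counted from the minimum at the reactant end of the path, by 4.9 kcal/mol, both in electronic energy in the gas phase.

With the three shifts in your notes, you can set the barriers themselves side by side, and you will see the levels come in the order we have just walked through, with the level of the geometries at the head. For the loss of H3 and H9 from `CC(O)NCC(N)O`, the barrier in electronic energy above the minimum at the reactant end of the path in the gas phase, always with the saddle point and the minima on both sides as optimised at B3LYP-D3(BJ)/def2-SVP, comes to 55.8 kcal/mol at B3LYP-D3(BJ)/def2-SVP, 57.2 kcal/mol at B3LYP/def2-SVP, 63.7 kcal/mol at M06-2X/def2-TZVP and 60.8 kcal/mol at ωB97M-V/def2-TZVP.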